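The bonds to be made and broken are named by the atom labels of the reaction as drawn, `CC(C)=[C:1]1[O:4][C:2](=O)[C@H:5]1C(=O)C(F)(F)F>>CC(C)=[C:1]=[CH:5]C(=O)C(F)(F)F.O=[C:2]=[O:4]`. As drawn, from left to right, this step is a loss of carbon dioxide from a 4-alkylidene beta-lactone to an allene. The reactant holds a four-membered ring, closed by the atoms C1, O4, C2 and C5 in that sequence. Outside the ring, C1 carries a double bond to a carbon that bears two methyl groups; inside it, C1 is singly bonded to the ring oxygen O4 and to C5. C2 is the carbonyl carbon of the lactone: it bears an exocyclic oxygen by a double bond, and its single bonds run to O4 and C5. C5 is the one stereocentre of the molecule. Beyond its two ring bonds it bears a hydrogen and a trifluoroacetyl group, a ketone carbonyl whose carbon carries the trifluoromethyl group. No bond of that group changes between the two sides of the equation. Two bonds of the ring break, C5-C2 and O4-C1, and these are opposite edges of the ring. The other two ring bonds remain: C5-C1 rises to a double bond, and C2-O4 rises to a double bond. Each of these two already links its atoms in the reactant, and no pair of atoms that stands apart there becomes bonded. The organic product is an open chain in which C1 stands between two double bonds, one to the carbon with the two methyl groups and one to C5, while C5 bears the hydrogen and the trifluoroacetyl group. C2 departs with O4 and its carbonyl oxygen as carbon dioxide, `O=C=O`. Both barriers are electronic energies in the gas phase, counted from the reactant at its lowest located minimum, on geometries from B3LYP-D3(BJ)/def2-SVP. The barrier of this step: 37.5 kcal/mol at B3LYP-D3(BJ)/def2-SVP; 33.7 kcal/mol at B3LYP-D3(BJ)/def2-TZVP; the move, -3.8 kcal/mol. Of its class 39 steps are computed alike: for them that move has a median of -3.7 kcal/mol, and eight of ten lie between -4.1 kcal/mol and -3.1 kcal/mol: this step lies inside that span. Add the class's median to a barrier at B3LYP-D3(BJ)/def2-SVP: in eight of ten or more of these steps the sum lay within 0.6 kcal/mol of the barrier at B3LYP-D3(BJ)/def2-TZVP; on a next step of the class allow for as much. For this step the sum is 33.8 kcal/mol and the barrier at B3LYP-D3(BJ)/def2-TZVP 33.7 kcal/mol: 0.1 kcal/mol apart, within the allowance; with nothing added the two barriers lie 3.8 kcal/mol apart; this step is itself among the 39 steps counted. With the geometries unchanged, a better level, ωB97M-V/def2-TZVP, gives this step a barrier of 41.2 kcal/mol.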